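How far along its path does the saddle point of this step lie, and where does it stand among the steps of its class?

At the reactant end of the path no bond has started to change, and the two molecules stand as drawn on the left of `C/[N:8]=[N+:6](\C)[N-:9]C(=O)C(F)(F)F.CS[C:2]#[C:7]C>>CS[C:2]1=[C:7](C)[N:9](C(=O)C(F)(F)F)[N:6](C)[N:8]1C`. As drawn, from left to right, this step is a 1,3-dipolar cycloaddition of an azimine to an alkyne.

The azimine `C/[N:8]=[N+:6](\C)[N-:9]C(=O)C(F)(F)F` is an open chain of three nitrogen atoms, N8, N6 and N9. N8 carries a methyl group and is joined to N6 by a double bond. N6, the middle atom of the chain, carries a second methyl group and the formal positive charge. N9 carries the formal negative charge and a trifluoroacetyl group: the neighbour of N9 is a carbonyl carbon, and that carbon bears a trifluoromethyl group. The two ends of the chain thus differ in what they carry, a methyl group on N8 and the trifluoroacetyl group on N9.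

The alkyne `C[C:7]#[C:2]SC` has its triple bond between C2 and C7. C2 carries a sulfur atom, and that sulfur bears a methyl group. C7 carries a methyl group directly. The two ends of the alkyne differ as well, one bound to sulfur and the other to carbon.

Which atoms meet can be read off the product `CS[C:2]1=[C:7](C)[N:9](C(=O)C(F)(F)F)[N:6](C)[N:8]1C`. N8-C2 forms between the methyl-bearing end of the nitrogen chain and the sulfur-bearing carbon of the alkyne. N9-C7 forms between the end with the trifluoroacetyl group and the methyl-bearing carbon of the alkyne. These are the two new bonds, and no bond breaks as drawn. N8-N6 drops to a single bond. C2-C7, a triple bond in the alkyne, stands as a double bond in the product.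

The product is a neutral ring closed through C2, C7, N9, N6 and N8, with no formal charge left on the nitrogen atoms. In that ring N8 and N6 each keep their methyl group, N9 keeps the trifluoroacetyl group, C2 keeps the sulfur atom and C7 keeps its methyl group. None of these groups has a bond on the list of changes: each stays on its reacting atom from one end of the path to the other. At the saddle point the reacting atoms form a ring of five atoms.

At B3LYP-D3(BJ)/def2-SVP in the gas phase: electronic energies, counted from the complex of the two partners; a bond's progress is the share made of its change in Wiberg bond order between the path's two ends. 17.9 kcal/mol up to the saddle point, -46.2 kcal/mol from end to end of the path. At the saddle point N8-C2 measures 2.13 Å (bond order 0.35) and N9-C7 measures 2.18 Å (bond order 0.30). At the saddle point the two forming bonds have come 31% of their way on the mean; its class, 158 steps computed alike, has a median of 30%, with eight of ten from 28% to 32%: this step lies at the upper edge of that span, within a point of its end. Of these steps the half with a reaction energy of -51.5 kcal/mol or under has its saddle points at a median of 29%, the other half at 30%: within a point of each other: in this class the two halves do not part; this step is of the less downhill half. Beside two other classes computed alike, from the most downhill on, each with its median reaction energy and the median of how far the bonds have come at its saddle points: this step's own class, 158 steps: -51.5 kcal/mol, 30%; 97 steps of the kind a transfer of two hydrogens from an amine borane to a carbonyl group: -15.3 kcal/mol, 38%; 408 steps of the kind a cheletropic loss of sulfur dioxide from a 3-sulfolene to a diene: +1.1 kcal/mol, 54%. Within 2 points of the median of this step's class: there lie eight of ten or more of its steps, and so much a next step of the class has to allow for. At the more reliable ωB97M-V/def2-TZVP the median reaction energy for the cheletropic loss of sulfur dioxide from a 3-sulfolene to a diene would be about +14 kcal/mol in place of +1.1 kcal/mol.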